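`c1ccc([CH:9]=[N+:3]=[N-:8])cc1.CN(C)[C:6]#[N:4]`

Bonds to make: C9-C6 and N8-N4. Bonds to break outright: none. The reaction as drawn: `c1ccc([CH:9]=[N+:3]=[N-:8])cc1.CN(C)[C:6]#[N:4]>>CN(C)[C:6]1=[N:4][N:8]=[N:3][C@H:9]1c1ccccc1`. The step drawn here, read from left to right, is a 1,3-dipolar cycloaddition of a diazo compound to a nitrile.

The left partner, `[N-:8]=[N+:3]=[CH:9]c1ccccc1`, is phenyldiazomethane. C9 is its diazo carbon: it carries one hydrogen and the phenyl ring, and it is double-bonded to N3. N3 is the central nitrogen, with the formal positive charge, and N8 is the terminal nitrogen, with the formal negative charge. The right partner, `CN(C)[C:6]#[N:4]`, is dimethylcyanamide. C6 carries the dimethylamino group through that group's nitrogen and is triple-bonded to N4, the terminal nitrogen of the cyano group. Neither C6 nor N4 bears a hydrogen.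

The diazo unit has C9 and N8 as its two ends, with N3 between them, and the cyano unit has C6 and N4 as its two ends. C9 pairs with C6, and N8 pairs with N4. C9-N3 drops to a single bond. C6-N4 drops to a double bond. N8-N3 is drawn double on both sides of the arrow.

The product has a new five-membered ring, closed by the two new bonds, and carries no formal charges. C9 is now a saturated ring carbon bearing its hydrogen, the phenyl ring, N3 and C6, and it is drawn as a stereocentre of one configuration. C6 bears the dimethylamino group and sits in the ring, double-bonded to N4.

Geometries from B3LYP-D3(BJ)/def2-SVP; on them electronic energies in the gas phase, barriers from the separated molecules. This step's barrier is 28.4 kcal/mol at B3LYP/def2-SVP and 19.7 kcal/mol at B3LYP-D3(BJ)/def2-SVP: it moves by -8.7 kcal/mol. Its class, 44 steps computed alike, has a median of -6.6 kcal/mol for that change, with eight of ten from -8.7 kcal/mol to -5.2 kcal/mol: this step lies at the lower edge of that span. Add the class's median to a barrier at B3LYP/def2-SVP: in eight of ten or more of these steps the sum lay within 2.1 kcal/mol of the barrier at B3LYP-D3(BJ)/def2-SVP; on a next step of the class allow for as much. On this step itself 28.4 kcal/mol with the median added gives 21.8 kcal/mol, 2.1 kcal/mol from the 19.7 kcal/mol at B3LYP-D3(BJ)/def2-SVP: within that allowance; with nothing added the two barriers lie 8.7 kcal/mol apart; this step is itself among the 44 steps counted.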